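`C[C@H]1C[C@:5]2(C)[N:8]=[CH:3][C@H:1]1[N:9]=[N:7]2`

Notes to self, one step, one saddle point, several barriers. C5 carries a methyl group and is bonded to N7, N8 and a ring methylene. C1 carries one hydrogen and is bonded to N9, C3 and the ring carbon that bears the second methyl group. N7 and N9 are joined by a double bond and bridge C5 and C1.

The step as drawn: `C[C@H]1C[C@:5]2(C)[N:8]=[CH:3][C@H:1]1[N:9]=[N:7]2>>C[C@H]1C[C:5](C)=[N:8][CH:3]=[CH:1]1.[N:9]#[N:7]`.

As drawn, from left to right, this step is a retro-Diels-Alder loss of dinitrogen from the bicyclic adduct of an azine and an alkene.

Reading the drawing: C5-N7 breaks and N9-C1 breaks. C5-N8 rises to a double bond, C1-C3 rises to a double bond, and C3-N8 drops to a single bond.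

The forecaster reasoned that both carbon-nitrogen bonds would break in concert. It thought two things would stabilise the saddle point: a departing nitrogen-nitrogen double bond on its way to a triple bond, and conjugation developing in the ring. The methyl group on C5 and the neighbouring N8 should make C5 slightly more willing to give up its bond to N7. The forecaster expected a strongly downhill reaction energy. It reasoned that a triple bond would be created from a double bond, that two bridging bonds of the cage would be released, and that the remaining ring would gain conjugation.

Barriers are counted from the reactant at its lowest located minimum; unless something else is named they are given in electronic energy, in the gas phase, at ωB97M-V/def2-TZVP//B3LYP-D3(BJ)/def2-SVP.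

The calculation places the saddle point at an 11.2 kcal/mol barrier in electronic energy above the reactant at its lowest located minimum at ωB97M-V/def2-TZVP//B3LYP-D3(BJ)/def2-SVP in the gas phase.

Concerning the barrier, the blind forecast of 27.0 kcal/mol for the barrier in electronic energy above the reactant at its lowest located minimum at ωB97M-V/def2-TZVP//B3LYP-D3(BJ)/def2-SVP in the gas phase came out 15.8 kcal/mol too high.

Now the kinds of energy, starting from that bare electronic value. Adding zero-point energy gives a 9.3 kcal/mol barrier in electronic energy with zero-point energy above the reactant at its lowest located minimum at ωB97M-V/def2-TZVP//B3LYP-D3(BJ)/def2-SVP in the gas phase.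

The enthalpy of activation is the enthalpy of the saddle point minus that of the reactant, with zero-point and thermal energy included.

For this step that quantity comes to a 9.6 kcal/mol barrier in enthalpy above the reactant at its lowest located minimum at ωB97M-V/def2-TZVP//B3LYP-D3(BJ)/def2-SVP in the gas phase.

Free energy comes next, with a 9.0 kcal/mol barrier in free energy (harmonic, 1 M) above the reactant at its lowest located minimum at ωB97M-V/def2-TZVP//B3LYP-D3(BJ)/def2-SVP in the gas phase.

Next question: how much hangs on the level of theory?

Keeping the structures of the saddle point and of the minima on both sides as B3LYP-D3(BJ)/def2-SVP gave them, the barrier in electronic energy above the reactant at its lowest located minimum in the gas phase is 7.5 kcal/mol at B3LYP-D3(BJ)/def2-SVP, 7.5 kcal/mol at B3LYP-D3(BJ)/6-31G(d), 11.1 kcal/mol at PBE0-D3(BJ)/def2-SVP, 12.5 kcal/mol at ωB97X-D/def2-SVP and 11.2 kcal/mol at ωB97M-V/def2-TZVP.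

Solvent comes last.

Here going from the gas phase to the SMD (solvation model based on density) continuum model of acetonitrile at B3LYP-D3(BJ)/def2-SVP, in electronic energy, raises the barrier, counted from the reactant at its lowest located minimum, by 2.1 kcal/mol.

Now the end of the path.

The path ends at a -36.4 kcal/mol reaction energy in electronic energy between the minima at the two ends of the path at ωB97M-V/def2-TZVP//B3LYP-D3(BJ)/def2-SVP in the gas phase.

The blind forecast of -48.0 kcal/mol for the reaction energy in electronic energy between the separate, relaxed molecules of the two sides at ωB97M-V/def2-TZVP//B3LYP-D3(BJ)/def2-SVP in the gas phase came out 13.2 kcal/mol too low.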